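In the drawing `CO[C:6](=[S:8])[O:7][c:9]1ccc(-c2cccc(Cl)c2)cc1>>CO[C:6]([S:8][c:9]1ccc(-c2cccc(Cl)c2)cc1)=[O:7]`, the reacting atoms form a short chain. On the left, C6 carries a methoxy group, a double bond to S8 and a single bond to O7. O7 is also bonded to C9, a carbon of a benzene ring. The ring position opposite C9 bears a second benzene ring, and this second ring has a chlorine atom meta to the link between the rings. On the right, C9 is bonded to S8, and C6 keeps its methoxy group. Reading across the arrow, C9-S8 forms and C9-O7 breaks. O7-C6 rises to a double bond, and C6-S8 drops to a single bond. The ring carbon C9 thus passes from one end of the chain O7, C6, S8 to the other.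

The step drawn here, read from left to right, is a 1,3 shift of an aryl group from oxygen to sulfur in O-aryl thiono compounds.

How high is the saddle point between these two structures? How far does that height depend on the kind of energy quoted, and on the point from which the count starts? And where does the step lead?

The setting, unless another is named: electronic energy, ωB97M-V/def2-TZVP//B3LYP-D3(BJ)/def2-SVP, the gas phase, with a barrier measured from the reactant at its lowest located minimum. On that footing, the calculation arrives at a 45.1 kcal/mol barrier at ωB97M-V/def2-TZVP//B3LYP-D3(BJ)/def2-SVP in the gas phase, in electronic energy, above the reactant at its lowest located minimum.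

The vibrations come next. Zero-point energy is the vibrational energy that a molecule retains even in its lowest vibrational state. With this term in the count, the saddle point stands at a 43.4 kcal/mol barrier at ωB97M-V/def2-TZVP//B3LYP-D3(BJ)/def2-SVP in the gas phase, in electronic energy with zero-point energy, above the reactant at its lowest located minimum. Enthalpy brings a 43.3 kcal/mol barrier at ωB97M-V/def2-TZVP//B3LYP-D3(BJ)/def2-SVP in the gas phase, in enthalpy, above the reactant at its lowest located minimum. The next kind of energy yields a 44.4 kcal/mol barrier at ωB97M-V/def2-TZVP//B3LYP-D3(BJ)/def2-SVP in the gas phase, in free energy (harmonic, 1 atm), above the reactant at its lowest located minimum. The treatment of low modes leads to a 43.7 kcal/mol barrier at ωB97M-V/def2-TZVP//B3LYP-D3(BJ)/def2-SVP in the gas phase, in free energy (low modes after Grimme, 1 atm), above the reactant at its lowest located minimum. As for the shift itself, at B3LYP-D3(BJ)/def2-SVP in the gas phase, free energy (low modes after Grimme, 1 atm) in place of electronic energy lowers the barrier, counted from the reactant at its lowest located minimum, by 1.4 kcal/mol.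

The standard state is the remaining choice. With the harmonic treatment, the computed value is a 44.4 kcal/mol barrier at ωB97M-V/def2-TZVP//B3LYP-D3(BJ)/def2-SVP in the gas phase, in free energy (harmonic, 1 M), above the reactant at its lowest located minimum. With the low modes treated separately, the corresponding entry is a 43.7 kcal/mol barrier at ωB97M-V/def2-TZVP//B3LYP-D3(BJ)/def2-SVP in the gas phase, in free energy (low modes after Grimme, 1 M), above the reactant at its lowest located minimum.

From where is the count taken? All the values above start at the zero named in the setting. The minimum at the end of the path is a starting point of its own, and from it the calculation reports a 41.3 kcal/mol barrier at ωB97M-V/def2-TZVP//B3LYP-D3(BJ)/def2-SVP in the gas phase, in electronic energy, above the minimum at the reactant end of the path.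

Where, then, does the step lead? The step has a reaction energy of -18.6 kcal/mol at ωB97M-V/def2-TZVP//B3LYP-D3(BJ)/def2-SVP in the gas phase, in electronic energy, between the minima at the two ends of the path. It also shows a reaction energy of -16.7 kcal/mol at B3LYP-D3(BJ)/def2-SVP in the gas phase, in electronic energy, between the minima at the two ends of the path.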